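What sits on the reacting atoms? You can read it off the left side of `COC[C@@H:5]([CH:2]=[CH2:1])[N+:3](C)(C)[O-:8]>>COC/[CH:5]=[CH:2]\[CH2:1][O:8][N:3](C)C`. C5 carries one hydrogen, a methoxymethyl group, the vinyl group made of C2 and the methylene end C1, and the nitrogen N3. N3 bears a positive formal charge, two methyl groups and O8, and O8 bears a negative formal charge. Where do you find C1 and O8? They stand at the two ends of the chain O8, N3, C5, C2, C1.

As drawn, from left to right, this step is a [2,3]-Meisenheimer rearrangement of an allylic amine oxide.

Which bonds change? C1-O8 forms and C5-N3 breaks. C2-C5 rises to a double bond, and C1-C2 drops to a single bond. What is new in the product? O8 now bears C1 and N3, and the formal charges are gone. C5 is now an alkene carbon with the methoxymethyl group and one hydrogen, and the double bond C2-C5 is drawn cis.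

Geometries from B3LYP-D3(BJ)/def2-SVP; on them electronic energies in the gas phase, barriers from the reactant at its lowest located minimum. 26.2 kcal/mol at M06-2X/def2-TZVP, 25.1 kcal/mol at ωB97M-V/def2-TZVP: this step's barrier moves by -1.1 kcal/mol between the two. Of its class 91 steps are computed alike: for them that move has a median of -1.5 kcal/mol, and eight of ten lie between -1.9 kcal/mol and +0.1 kcal/mol: this step lies inside that span. The steps scatter around the class's median move, -1.5 kcal/mol, by more than its size, so mind the allowance first; the barrier at ωB97M-V/def2-TZVP of a next step computed alike is estimated by its barrier at M06-2X/def2-TZVP with the class's median added, give or take 1.6 kcal/mol: in eight of ten cases or more a counted step stayed within the allowance. Before anything is added, this step's two barriers stand 1.1 kcal/mol apart; after the median is added the sum, 24.7 kcal/mol, stands 0.4 kcal/mol away, within the allowance. This step is one of the 91 steps counted.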